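Reading `N#Cc1cccc(C[S:6][O:2][CH2:5][C:7]#[CH:4])c1>>N#Cc1cccc(C[S@@:6]([CH:4]=[C:7]=[CH2:5])=[O:2])c1` from the left, the groups on the reacting atoms are plain to see. S6 carries a benzyl methylene and is singly bonded to O2, and O2 carries the methylene carbon C5 of a propargyl group. The step drawn here, read from left to right, is a [2,3]-sigmatropic rearrangement of a propargylic sulfenate to an allenyl sulfoxide.

Start with the reactant's open end. C5 bears two hydrogens and is joined to C7, and C7 is triply bonded to C4, the terminal alkyne carbon, which bears one hydrogen. Hydrogens are all that C4 and C5 carry beyond the chain itself, and C7 carries none. On the other side of the molecule, a single methylene carbon links S6 to a benzene ring, and that ring has a cyano group meta to the methylene. Neither the ring nor the cyano group has a bond that changes in this step.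

Five atoms are involved: S6, O2, C5, C7 and C4. At the saddle point they form a ring of five atoms. Sulfur reaches across to the alkyne end, and C4-S6 forms. At the other side of that ring, C5-O2 breaks. C4-C7 goes from a triple bond to a double bond, while C7-C5 rises to a double bond and O2-S6 rises to a double bond.

What is new in `[CH2:5]=[C:7]=[CH:4][S@@:6](=[O:2])Cc1cccc(C#N)c1` is an allene chain running from C4 through C7 to C5, attached to sulfur at C4, and a sulfoxide oxygen on S6, which is drawn as a stereocentre. C5 is now a terminal methylene.

Electronic energies in the gas phase, barriers from the reactant at its lowest located minimum; both levels on geometries from B3LYP-D3(BJ)/def2-SVP. This step's barrier reads 24.1 kcal/mol at B3LYP/def2-SVP and 22.1 kcal/mol at B3LYP-D3(BJ)/def2-SVP, a move by -2.0 kcal/mol. Over 66 steps of the class, computed alike, that change has a median of -2.3 kcal/mol; its middle eight tenths run from -4.0 kcal/mol to -1.1 kcal/mol: this step lies inside that span. Add the class's median to a barrier at B3LYP/def2-SVP: in eight of ten or more of these steps the sum lay within 1.7 kcal/mol of the barrier at B3LYP-D3(BJ)/def2-SVP; on a next step of the class allow for as much. For this step too the sum came within the allowance: 21.8 kcal/mol, 0.3 kcal/mol from its barrier at B3LYP-D3(BJ)/def2-SVP; taken as it is, the barrier at B3LYP/def2-SVP misses that at B3LYP-D3(BJ)/def2-SVP by 2.0 kcal/mol; this step is itself among the 66 steps counted.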